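`O=[c:5]1[o:9][n:8][c:3](-[c:1]2ccc(Oc3ccccc3)o2)[o:4]1`

C3 carries a furan ring, attached through the furan carbon C1, and the other carbon next to the furan oxygen bears a phenoxy group. C3 is also bonded to N8 and O4. C5 carries an exocyclic oxygen and is bonded to O4 and O9, while O9 is joined directly to N8. The dioxazolone ring of the reactant is five-membered. The reaction as drawn is `O=[c:5]1[o:9][n:8][c:3](-[c:1]2ccc(Oc3ccccc3)o2)[o:4]1>>O=[C:5]=[O:9].c1ccc(Oc2cc[c:1]([N:8]=[C:3]=[O:4])o2)cc1`. The step drawn here, read from left to right, is a loss of carbon dioxide from a dioxazolone to an isocyanate (the Lossen type). Three bonds break, C1-C3, N8-O9 and C5-O4, and one forms, C1-N8. C3-O4 rises to a double bond, and O9-C5 gains double-bond character. The furan ring thus ends up on N8, and C5 departs with O9 as carbon dioxide.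

From these structures, the barrier should be set mainly by cleavage of the weak N8-O9 bond. Loss of the ring and the pull toward carbon dioxide should help that cleavage. The forecaster reasoned that the electron-rich furan ring should stabilise the developing electron deficiency at the migrating carbon. The forecaster judged that this would bring the barrier somewhat below that of a plain alkyl or aryl migrating group. It reasoned that rings of this type would need heating to fragment. The forecaster expected a strongly downhill reaction. It reasoned that new cumulated double bonds in both products should favour that side, and that loss of the ring and the weak nitrogen-oxygen bond should add to this.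

Unless something else is named, an energy here is an electronic energy at ωB97M-V/def2-TZVP on geometries from B3LYP-D3(BJ)/def2-SVP in the gas phase and a barrier is counted from the reactant at its lowest located minimum. The calculation gives a barrier that comes to 43.1 kcal/mol in electronic energy above the reactant at its lowest located minimum at ωB97M-V/def2-TZVP//B3LYP-D3(BJ)/def2-SVP in the gas phase. The blind forecast of 30.0 kcal/mol for the barrier in electronic energy above the reactant at its lowest located minimum at ωB97M-V/def2-TZVP//B3LYP-D3(BJ)/def2-SVP in the gas phase was 13.1 kcal/mol too low.

The same saddle point can be recounted with other functionals and basis sets: on the geometries optimised at B3LYP-D3(BJ)/def2-SVP, the saddle point's and those of the minima on both sides, the barrier in electronic energy above the reactant at its lowest located minimum in the gas phase comes to 38.6 kcal/mol at B3LYP-D3(BJ)/def2-SVP, 37.0 kcal/mol at B3LYP/6-31G(d), 37.1 kcal/mol at B3LYP-D3(BJ)/6-31G(d), 47.6 kcal/mol at M06-2X/def2-TZVP and 43.1 kcal/mol at ωB97M-V/def2-TZVP. Each of these values can also be read as a shift. With B3LYP-D3(BJ)/def2-SVP as the reference, B3LYP/6-31G(d)//B3LYP-D3(BJ)/def2-SVP gives a barrier, counted from the reactant at its lowest located minimum, that is 1.6 kcal/mol lower, in electronic energy in the gas phase. Likewise, with B3LYP-D3(BJ)/def2-SVP as the reference, B3LYP-D3(BJ)/6-31G(d)//B3LYP-D3(BJ)/def2-SVP gives a barrier, counted from the reactant at its lowest located minimum, that is 1.5 kcal/mol lower, in electronic energy in the gas phase. Next, with B3LYP-D3(BJ)/def2-SVP as the reference, M06-2X/def2-TZVP//B3LYP-D3(BJ)/def2-SVP gives a barrier, counted from the reactant at its lowest located minimum, that is 9.0 kcal/mol higher, in electronic energy in the gas phase.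

Two solvents, each in two continuum models, come last. Going from the gas phase to a conductor-like polarizable continuum model of acetonitrile at B3LYP-D3(BJ)/def2-SVP, in electronic energy, lowers the barrier, counted from the reactant at its lowest located minimum, by 1.1 kcal/mol. Likewise, going from the gas phase to the SMD (solvation model based on density) continuum model of acetonitrile at B3LYP-D3(BJ)/def2-SVP, in electronic energy, lowers the barrier, counted from the reactant at its lowest located minimum, by 1.3 kcal/mol. The second solvent comes next. Going from the gas phase to a conductor-like polarizable continuum model of toluene at B3LYP-D3(BJ)/def2-SVP, in electronic energy, moves the barrier, counted from the reactant at its lowest located minimum, by 0.5 kcal/mol: the two values count as about the same. In the other model, going from the gas phase to the SMD (solvation model based on density) continuum model of toluene at B3LYP-D3(BJ)/def2-SVP, in electronic energy, moves the barrier, counted from the reactant at its lowest located minimum, by 0.7 kcal/mol: the two values count as about the same.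

The step leads to carbon dioxide and the isocyanate. The path has a reaction energy that comes to -45.1 kcal/mol in electronic energy between the minima at the two ends of the path at ωB97M-V/def2-TZVP//B3LYP-D3(BJ)/def2-SVP in the gas phase. It also has a reaction energy that comes to -50.0 kcal/mol in electronic energy between the minima at the two ends of the path at B3LYP-D3(BJ)/def2-SVP in the gas phase. The products give a reaction energy that comes to -39.2 kcal/mol in electronic energy between the separate, relaxed molecules of the two sides at ωB97M-V/def2-TZVP//B3LYP-D3(BJ)/def2-SVP in the gas phase. The blind forecast of -57.0 kcal/mol for the reaction energy in electronic energy between the separate, relaxed molecules of the two sides at ωB97M-V/def2-TZVP//B3LYP-D3(BJ)/def2-SVP in the gas phase was 17.8 kcal/mol too low.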